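The ethyl member: `C[c:7]1[n:9][n:1][cH:2][n:4][n:3]1.CC[C:10]#[C:11]C>>CC[C:10]1=[C:11](C)[C@@:7]2(C)[N:9]=[N:1][C@@H:2]1[N:4]=[N:3]2`. The methoxy member: `C[c:7]1[n:9][n:1][cH:2][n:4][n:3]1.CO[C:10]#[C:11]C>>CO[C:10]1=[C:11](C)[C@:7]2(C)[N:9]=[N:1][C@H:2]1[N:4]=[N:3]2`. Read from left to right, both reactions drawn here are of one class: each is a Diels-Alder reaction of an azine with an alkyne.

The single change sits on C10: the ethyl member carries an ethyl group there, the methoxy member a methoxy group, bound through its oxygen. The rest of the drawing is the same in both. One partner is a tetrazine, a six-membered ring running C7, N9, N1, C2, N4, N3, with four nitrogens and two carbons; C7 bears a methyl group and C2 a hydrogen. The other partner is an alkyne with its triple bond between C10 and C11, and C11 bears a methyl group. Two bonds form, C7-C11 and C2-C10, and none breaks as drawn. C11-C10 drops to a double bond. In the ring, C7-N3, C7-N9, N4-C2 and N1-C2 each drop to a single bond, while N3-N4 and N9-N1 each rise to a double bond. The changed group stands directly on a reacting atom: C10 gains the new bond to C2. Each product is bicyclic, with C7 and C2 as bridgeheads joined by three two-atom bridges: N9 and N1, N3 and N4, C10 and C11. Each bridge holds a double bond, and all four nitrogens stay in the product.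

The two barriers have the same kind of zero: the separated molecules; one set of geometries, from the gas phase, serves both media; all barriers here are electronic energies from one level, B3LYP-D3(BJ)/def2-SVP; at 1.0 kcal/mol or less a gap counts as too close to call. The barriers in the gas phase are 14.7 kcal/mol for the ethyl member and 15.0 kcal/mol for the methoxy member: 0.3 kcal/mol apart, and so too close to call. In a conductor-like polarizable continuum model of acetonitrile, the ethyl member has a barrier of 14.3 kcal/mol and the methoxy member one of 15.5 kcal/mol; between the two lies a gap of 1.2 kcal/mol, the ethyl member being the lower. Between the gas phase and the conductor-like model of acetonitrile the two barriers move by -0.4 kcal/mol (the ethyl member) and +0.5 kcal/mol (the methoxy member); the methoxy member's barrier less the ethyl member's makes a gap of +0.3 kcal/mol before the change and of +1.2 kcal/mol after, a move of 0.9 kcal/mol. Over 150 counted pairs, made of 119 reactions of this class, a single barrier moves by a median of 0.3 kcal/mol, the gap of a pair by a median of 0.4 kcal/mol, signs left aside; eight of ten gaps stay within 0.9 kcal/mol; taken over the 74 pairs whose gap is called in the gas phase: the same order in the conductor-like model of acetonitrile in 52, the other order in 1, too close to call in 21; this pair is among those counted. Turning to a further pair of the class, the estimate of the gap in the conductor-like model of acetonitrile is the gap in the gas phase, to within 0.9 kcal/mol in eight cases of ten; the barriers themselves move no further in this class: 0.3 kcal/mol in the median against 0.4 kcal/mol; what is counted is what the change of medium does to a pair's gap, not the error of the continuum model. Worked on this pair: a move of 0.9 kcal/mol, within the allowance of 0.9 kcal/mol; in the gas phase the two are too close to call; in the conductor-like model of acetonitrile the ethyl member has the lower barrier.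

How often such an estimate holds was counted on some computed cases of the class; for further cases it may hold less often.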